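Which bonds are made and which are broken in `Clc1ccc(/[CH:3]=[CH:7]/[CH:1]=[CH:4]\[CH:11]=[CH:2]/[CH:10]=[CH2:9])cc1>>Clc1ccc([C@H:3]2[CH2:9]\[CH:10]=[CH:2]/[CH:11]=[CH:4]\[CH:1]=[CH:7]/2)cc1`? C9-C3 forms, and it is the one new bond as drawn; no bond comes apart. C9 is the methylene end of the chain. C3 is the other end, and it carries a hydrogen and a para-chlorophenyl ring. Joining these two ends closes a ring. The product ring has eight carbons. Along that ring the double bonds move: C9-C10, C2-C11, C4-C1 and C7-C3 drop to single bonds, while C10-C2, C11-C4 and C1-C7 rise to double bonds.

What has to be known? How close do C9 and C3 come at the transition state, and how far has the new bond got there? Do the bonds along the chain shift in the same measure? Does charge gather on either end of the new bond? How high is the barrier, and where does the step end?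

Start with the distance. The optimised transition state has C9-C3 measuring 2.26 Å at the transition state, set against C9-C3 measuring 1.54 Å at the product end of the path. A distance is one measure of a new bond, and bond order is another. Charges are IAO charges and bond orders are Wiberg bond orders in the IAO basis, at B3LYP-D3(BJ)/def2-SVP. C9-C3 has made 30% of its change in bond order at the transition state, with a bond order of 0.33 for C9-C3. The saddle point is early.

What of the chain? C10-C2, C11-C4 and C1-C7 are drawn single in the reactant. At the saddle point the calculation has a bond order of 1.38 for C10-C2 at the transition state, a bond order of 1.39 for C11-C4 and a bond order of 1.42 for C1-C7. The bonds drawn double in the reactant come next. The same structure has a bond order of 1.49 for C9-C10 at the transition state and a bond order of 1.45 for C2-C11. The remaining pair stands at a bond order of 1.43 for C4-C1 and a bond order of 1.40 for C7-C3.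

Is charge moving onto either end of the new bond? C9 carries a charge of -0.26 e on C9 at the reactant end of the path and a charge of -0.24 e on C9 at the transition state. C3 carries a charge of -0.11 e on C3 at the reactant end of the path and a charge of -0.10 e on C3 at the transition state.

What kind of step is this, and from where is its height counted? As drawn, from left to right, this step is an 8 pi electrocyclic ring closure of an octatetraene. The barrier is counted from the lowest conformer of the tetraene; the reactant end of the computed path is a coiled form of the chain that lies above that conformer, so a height counted from that end is smaller and is not the barrier of the reaction.

Now the energy. What follows is electronic energy at ωB97M-V/def2-TZVP on geometries from B3LYP-D3(BJ)/def2-SVP in the gas phase, with each barrier counted from the reactant at its lowest located minimum, wherever nothing else is named. For the ring closure the calculation gives a 16.0 kcal/mol barrier at ωB97M-V/def2-TZVP//B3LYP-D3(BJ)/def2-SVP in the gas phase, in electronic energy, above the reactant at its lowest located minimum. Where does the step end? It ends with a -10.9 kcal/mol reaction energy at ωB97M-V/def2-TZVP//B3LYP-D3(BJ)/def2-SVP in the gas phase, in electronic energy, between the reactant and the product, each at its lowest located minimum.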